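Let us start where the forecaster started, looking at the two molecules alone. Partner A is `C[C:7]#[C:1][NH2:9]`, which bears C1, C7 and N9, and partner B is `C/[CH:2]=[CH:5]/N`, which bears C2 and C5. As drawn, the step is `C[C:7]#[C:1][NH2:9].C/[CH:2]=[CH:5]/N>>C[C:7]1([C-:1]=[NH2+:9])[CH:5](N)[CH:2]1C`. C7 ends up joined to both C5 and C2, so a three-membered ring closes, and the unit of C1 and N9 stays outside that ring with formal charges on both atoms.

The forecaster thought at once that neither molecule would serve as a strong acceptor. It reasoned that two nucleophilic carbons would have to be pushed together against their natural polarity, and it expected a high barrier from that. The forecaster judged that the product, charged and holding a small ring, should lie well above the reactants. To the forecaster such a step should have a saddle point that looks like the product, so it expected a late one. For the two new bonds the forecaster argued that the amino group on C5 should let C5 carry positive character. It therefore expected the bond from C2 to C7 to be the short one at the saddle point, and it expected the bond from C5 to C7 to trail at a longer distance until the ring closes. The forecaster thought that the methyl groups on C2 and C7 would stretch the leading bond a little.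

Now we wipe that side of the board and write up what the calculation has. We take geometry before energy. For the bond at the amino-bearing carbon, the optimised saddle point has a C5-C7 distance of 1.83 Å at the transition state. The forecast of 2.45 Å for C5-C7 was 0.62 Å too long. We move across the ring to the methyl-bearing carbon, where we find a C2-C7 distance of 2.45 Å. On this second contact, the forecast of 2.05 Å for C2-C7 was 0.40 Å too short. For scale, the finished ring shows a C5-C7 distance of 1.54 Å at the product end of the path and a C2-C7 distance of 1.53 Å.

Next we ask how high the saddle point lies. A word on conventions for the board: energies are given in electronic energy at ωB97M-V/def2-TZVP//B3LYP-D3(BJ)/def2-SVP in the gas phase, unless something else is named, and a barrier is counted from the separated molecules. The climb comes out as a 36.7 kcal/mol barrier in electronic energy above the separated molecules at ωB97M-V/def2-TZVP//B3LYP-D3(BJ)/def2-SVP in the gas phase. The blind forecast of 45.0 kcal/mol for the barrier in electronic energy above the separated molecules at ωB97M-V/def2-TZVP//B3LYP-D3(BJ)/def2-SVP in the gas phase was 8.3 kcal/mol too high.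

What remains is where on the path this saddle point sits, and for that we want bond orders. Again a convention: charges are IAO charges and bond orders are Wiberg bond orders in the IAO basis, at B3LYP-D3(BJ)/def2-SVP. In these terms C5-C7 has made 59% of its change in bond order at the transition state, and C2-C7 has made 17% of its change in bond order. Across the pair, the two forming bonds have made 38% of their change in bond order on average. Outside the ring, the computed structure carries a C1-C7 bond order of 1.99 and an N9-C1 bond order of 1.37. As to the position of the transition state, the blind forecast that the transition state would be late does not hold: the saddle point is early.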